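Start with what sits around the reacting atoms in this reaction: `Clc1ccccc1[C:5]([CH:3]=[C:8]=[O:7])=[O:4].CO[C:6]#[CH:1]>>CO[c:6]1[o:4][c:5](-c2ccccc2Cl)[cH:3][c:8](=[O:7])[cH:1]1`. As drawn, from left to right, this step is a [4+2] cycloaddition of an alpha-oxoketene with an alkyne to a 4H-pyran-4-one.

Where do the groups stand? In `Clc1ccccc1[C:5]([CH:3]=[C:8]=[O:7])=[O:4]`, C5 is a ketone carbon: it carries the oxygen O4 and an ortho-chlorophenyl ring, with the chlorine on the ring carbon next to the point of attachment. Its other neighbour is C3, a carbon with one hydrogen, and C3 is double-bonded to C8, the ketene carbon, which carries O7. So O4, C5, C3 and C8 make a chain of four atoms, with O4 at one end and C8 at the other.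

And the partner? In `CO[C:6]#[CH:1]`, a triple bond joins C6 and C1. C6 carries a methoxy group through its oxygen, while C1 is the terminal carbon and carries a hydrogen. The two ends of this alkyne are therefore different.

Which bonds change? Two bonds form: the new bond O4-C6 joins the ketone oxygen to the methoxy-bearing carbon, and the new bond C8-C1 joins the ketene carbon to the terminal carbon. Along the chain, O4-C5 drops to a single bond, C5-C3 rises to a double bond, and C3-C8 drops to a single bond. C6-C1 goes from a triple bond to a double bond.

What is new in `CO[c:6]1[o:4][c:5](-c2ccccc2Cl)[cH:3][c:8](=[O:7])[cH:1]1`? A ring of six atoms has closed, with O4 as its one ring oxygen. C6 now bears both O4 and the methoxy group, and C8 bears O7 as the ring's carbonyl oxygen.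

Gas phase, electronic energies, barriers from the separated molecules; the geometries come from B3LYP-D3(BJ)/def2-SVP. This step's barrier reads 2.8 kcal/mol at B3LYP-D3(BJ)/def2-SVP and 5.7 kcal/mol at B3LYP-D3(BJ)/def2-TZVP, a move by +2.9 kcal/mol. The class's own record, 47 steps computed alike: a median move of +3.4 kcal/mol, eight of ten from +2.9 kcal/mol to +4.1 kcal/mol: this step lies at the lower edge of that span. For a next step of this class computed alike: add the class's median to the barrier at B3LYP-D3(BJ)/def2-SVP and allow for 0.7 kcal/mol: so near the sum came to the barrier at B3LYP-D3(BJ)/def2-TZVP in eight of ten or more of these steps. For this step the sum is 6.2 kcal/mol and the barrier at B3LYP-D3(BJ)/def2-TZVP 5.7 kcal/mol: 0.5 kcal/mol apart, within the allowance.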